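How far does the barrier of a step like this one move between two kinds of calculation, and what do I allow for on the next step of its kind?

Read the groups on the reacting atoms off the drawing: `N[CH:2]=O.C=[CH:3][N:5](N)N>>C=[CH2:3].N[C:2](=O)[N:5](N)N`. Sorted by what happens to the bonds, this step stands with steps that start from two molecules, from a public data set, recomputed alike, in which likewise a carbon-hydrogen bond forms, a carbon-nitrogen bond forms, a carbon-hydrogen bond breaks and a carbon-nitrogen bond breaks. In the steps of one class the same bonds change and the same ones share an atom; the members have at most 9 non-hydrogen atoms.

Take the formamide molecule. Its C2 bears three groups: the amino group, the doubly bonded carbonyl oxygen and H2, the one hydrogen on that carbon. The partner is a chain of three nitrogens. N5 is the central one, with an amino group on either side and no hydrogen of its own, and its third bond runs to C3. C3 belongs to a vinyl group: it bears one hydrogen besides N5 and is doubly bonded to a methylene end. H2 and N5 trade places between the two carbons: C2-H2 breaks and C3-H2 forms, and N5-C3 breaks and N5-C2 forms. At the saddle point C2, H2, C3 and N5 make up a ring of four atoms. The vinyl group, with the former H2 on C3 in the place of N5, comes off as ethene. C2 now bears N5 in the place of H2, which gives a carbonyl carbon flanked by two nitrogens, the amino group and N5 with its two amino groups.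

Barriers from the separated molecules, in electronic energy, in the gas phase, on geometries optimised at B3LYP-D3(BJ)/def2-SVP. The barrier of this step: 65.7 kcal/mol at B3LYP-D3(BJ)/def2-SVP; 71.2 kcal/mol at ωB97M-V/def2-TZVP; the move, +5.5 kcal/mol. That move has a median of +6.6 kcal/mol in its class (60 steps computed alike) and runs from +4.9 kcal/mol to +11.8 kcal/mol in eight of ten: this step lies inside that span. What carries over to a next step computed alike is the barrier at B3LYP-D3(BJ)/def2-SVP plus the class's median, with an allowance of 5.2 kcal/mol, as an estimate of the barrier at ωB97M-V/def2-TZVP: the sum lay that near in eight of ten or more of the steps counted. With nothing added this step's barriers at B3LYP-D3(BJ)/def2-SVP and at ωB97M-V/def2-TZVP lie 5.5 kcal/mol apart; the sum with the median, 72.3 kcal/mol, is 1.1 kcal/mol off, within the allowance. This step is one of the 60 steps counted.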